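Student: When someone quotes the barrier for this cycloaddition, which number do they mean?

Tutor: Start with the structures. The diene `[CH2:5]=[CH:7]/[CH:9]=[CH:1]/C(F)(F)F` carries a trifluoromethyl group on C1, while C5 is a plain methylene end. The alkene `[CH2:3]=[CH:4]C(=O)NC` carries a secondary amide group on C4, and C3 is its methylene end. Two bonds form, C5-C4 and C1-C3, and a cyclohexene `CNC(=O)[C@@H:4]1[CH2:5][CH:7]=[CH:9][C@@H:1](C(F)(F)F)[CH2:3]1` results, with the amide group and the trifluoromethyl group each on a ring carbon next to C3. The reacting atoms make a ring of six at the exo saddle point.

The forecaster reasoned that both partners have electron density pulled away by their substituents. It expected the orbital interaction between them to be weak for that reason, and it expected the placing of the two substituents around the ring to bring little complementary polarisation. The barrier should therefore lie above that of an unsubstituted diene. For the reaction energy, the forecaster argued that two pi bonds are exchanged for two sigma bonds, and it mistakenly thought that neither substituent would change its conjugation much, when in fact the amide group loses its conjugation with the alkene.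

Now a convention is needed: unless something else is named, an energy here is an electronic energy at ωB97M-V/def2-TZVP on geometries from B3LYP-D3(BJ)/def2-SVP in the gas phase, and a barrier is counted from the separated molecules. On the height of the climb, the blind forecast of 26.0 kcal/mol for the barrier in electronic energy above the separated molecules at ωB97M-V/def2-TZVP//B3LYP-D3(BJ)/def2-SVP in the gas phase lies 9.0 kcal/mol over the calculated value. The blind forecast of -36.0 kcal/mol for the reaction energy in electronic energy between the separate, relaxed molecules of the two sides at ωB97M-V/def2-TZVP//B3LYP-D3(BJ)/def2-SVP in the gas phase lies 13.2 kcal/mol over the calculated value.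

Next, the kind of energy. The calculation finds that going from electronic energy to electronic energy with zero-point energy at B3LYP-D3(BJ)/def2-SVP in the gas phase raises the barrier, counted from the separated molecules, by 1.9 kcal/mol. In enthalpy the same saddle point has a barrier in enthalpy above the separated molecules at ωB97M-V/def2-TZVP//B3LYP-D3(BJ)/def2-SVP in the gas phase that comes to 18.0 kcal/mol. With the entropy term included, one obtains a barrier in free energy (harmonic, 1 atm) above the separated molecules at ωB97M-V/def2-TZVP//B3LYP-D3(BJ)/def2-SVP in the gas phase that comes to 32.3 kcal/mol. The treatment of low modes after Grimme lets each vibration's entropy lie between that of a harmonic oscillator and that of a free rotor, the closer to the rotor the softer the vibration, while zero-point energy and enthalpy stay harmonic. Treated that way, the step shows a barrier in free energy (low modes after Grimme, 1 atm) above the separated molecules at ωB97M-V/def2-TZVP//B3LYP-D3(BJ)/def2-SVP in the gas phase that comes to 33.1 kcal/mol. Changing the standard state as well leaves a barrier in free energy (low modes after Grimme, 1 M) above the separated molecules at ωB97M-V/def2-TZVP//B3LYP-D3(BJ)/def2-SVP in the gas phase that comes to 31.3 kcal/mol.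

Finally, the level of theory on unchanged geometries: the barrier in electronic energy above the separated molecules in the gas phase, always with the saddle point and the minima on both sides as optimised at B3LYP-D3(BJ)/def2-SVP, comes to 10.0 kcal/mol at B3LYP-D3(BJ)/def2-SVP, 9.8 kcal/mol at B3LYP-D3(BJ)/6-31G(d), 11.9 kcal/mol at M06-2X/6-31G(d), 8.2 kcal/mol at PBE0-D3(BJ)/def2-SVP and 17.0 kcal/mol at ωB97M-V/def2-TZVP.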